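`CCC[C@H:2]1[CH2:8][C:3](=O)[O:5]1>>CCC[CH:2]=[O:5].O=[C:3]=[CH2:8]`

`CC(=O)c1ccc([C@@H:2]2[CH2:8][C:3](=O)[O:5]2)cc1>>CC(=O)c1ccc([CH:2]=[O:5])cc1.O=[C:3]=[CH2:8]`

Taken from left to right as drawn, the one reaction is a [2+2] cycloreversion of a beta-lactone to a ketene and a carbonyl compound and so is the other.

One group separates the two structures: the propyl group of the propyl member is a 4-acetylphenyl group in the 4-acetylphenyl member. In each member the left-hand side is one molecule, a four-membered ring of three carbon atoms and one oxygen atom, with a carbonyl oxygen outside the ring on one ring carbon. The ring runs C2, C8, C3, O5, and C3 is the carbonyl carbon. The right-hand side of each member is two molecules: an aldehyde holding C2 and O5, and the ketene holding C8 and C3, with the carbonyl oxygen on C3. Two bonds of the ring are gone in both members, C8-C2 and O5-C3. Each right-hand side has double bonds that the left-hand side lacks: C2-O5 rises to a double bond, and C8-C3 rises to a double bond. The changed group stands directly on C2, an atom whose bonds change, on both sides: on the ring carbon at left, on the aldehyde carbon at right. In the 4-acetylphenyl member the atom bonded to C2 is a benzene ring carbon, and the acetyl group stands further off, at the para position of that benzene ring.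

Lower means more negative or less positive, and a lower member is named only where the two differ by more than 1.0 kcal/mol; reactants and products keep the structures optimised at B3LYP-D3(BJ)/def2-SVP, at whichever level their energy is computed; either member's reaction energy is a difference between the separate, relaxed molecules of the two sides: right-hand side less left-hand side; neither the kind of energy nor the medium changes: each number is an electronic reaction energy in the gas phase.

For the reaction energy at B3LYP-D3(BJ)/def2-SVP the calculation returns 30.9 kcal/mol for the propyl member and 27.1 kcal/mol for the 4-acetylphenyl member: a difference of 3.8 kcal/mol, and the 4-acetylphenyl member lies lower.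

The propyl member's reaction energy at ωB97M-V/def2-TZVP amounts to 31.5 kcal/mol, the 4-acetylphenyl member's to 28.7 kcal/mol, so that the 4-acetylphenyl member lies 2.8 kcal/mol lower.

Subtracting the propyl member's reaction energy from the 4-acetylphenyl member's gives the energy of a formal exchange: the 4-acetylphenyl member's reaction forwards, the propyl member's backwards.

Between B3LYP-D3(BJ)/def2-SVP and ωB97M-V/def2-TZVP the shifts in reaction energy are +0.6 kcal/mol for the propyl member, +1.6 kcal/mol for the 4-acetylphenyl member; the difference between the two changes by 1.0 kcal/mol, from -3.8 kcal/mol to -2.8 kcal/mol.

For this class the count runs over 170 pairs, which draw on 138 reactions: signs aside, the median is 1.0 kcal/mol for a reaction energy's shift and 0.8 kcal/mol for a difference's change, and 1.4 kcal/mol bounds the change in eight pairs out of ten; 136 pairs can be ranked at B3LYP-D3(BJ)/def2-SVP, and at ωB97M-V/def2-TZVP the ranking is unchanged in 126, reversed in none and lost, as too close, in 10; that count includes this pair.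

If a further pair from the class is to be judged, the difference at ωB97M-V/def2-TZVP can be put equal to the one at B3LYP-D3(BJ)/def2-SVP, a rule that is off by 1.4 kcal/mol or less eight times out of ten; in 126 of the 136 ranked pairs the lower member stays the same; the 0.8 kcal/mol of a difference compares with 1.0 kcal/mol for a reaction energy on its own: larger, though not double; agreement between the two settings is counted; the accuracy of either level is a separate matter.

This pair: a change of 1.0 kcal/mol in the difference, within the 1.4 kcal/mol that covers eight pairs in ten; and the 4-acetylphenyl member keeps the lower reaction energy from B3LYP-D3(BJ)/def2-SVP to ωB97M-V/def2-TZVP.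

How often such an estimate holds was counted on some computed cases of the class; for further cases it may hold less often.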